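What happens to the atoms when this methyl-bearing ring meets this alkene, and how firm is a barrier for the step? Read the groups straight off the reaction as drawn: `C[c:7]1[n:11][n:8][cH:6][n:3][n:2]1.CS/[CH:10]=[CH:1]/C>>CS[C@@H:10]1[C@@:7]2(C)[N:11]=[N:8][C@H:6]([N:3]=[N:2]2)[C@H:1]1C`. As drawn, from left to right, this step is a Diels-Alder reaction of an azine with an alkene.

The azine is `C[c:7]1[n:11][n:8][cH:6][n:3][n:2]1`, a six-membered ring of four nitrogen atoms and two carbon atoms. The two carbons, C7 and C6, stand opposite each other in the ring, and each has two ring nitrogens as neighbours: N2 and N11 on C7, N3 and N8 on C6. C7 carries a methyl group and C6 carries a hydrogen. The alkene is `CS/[CH:10]=[CH:1]/C`, with its two carbons joined by the double bond C10-C1. C10 carries a methylthio group, attached through sulfur, and one hydrogen. C1 carries a methyl group and one hydrogen. The methylthio and methyl groups stand trans across the double bond as drawn.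

Two bonds form: C7-C10 and C6-C1. The methyl-bearing ring carbon meets the sulfur-bearing alkene carbon, and the ring carbon with the hydrogen meets the methyl-bearing alkene carbon. C10-C1 drops to a single bond. In the azine ring, C7-N2, C7-N11, N3-C6 and N8-C6 each drop to a single bond, and N2-N3 and N11-N8 each rise to a double bond. No bond breaks in this step, and no atom leaves. The product is `CS[C@H:10]1[C@H:1](C)[C@H:6]2[N:3]=[N:2][C@:7]1(C)[N:11]=[N:8]2`, a bicyclic compound with C7 and C6 as its bridgeheads, linked by three bridges of two atoms each: N11-N8, N2-N3 and C10-C1. C7 now bears C10 beside its methyl group, and C6 bears C1 beside its hydrogen.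

On geometries from B3LYP-D3(BJ)/def2-SVP throughout: electronic energies in the gas phase, with barriers from the separated molecules. From M06-2X/def2-TZVP to ωB97M-V/def2-TZVP this step's barrier goes from 15.1 kcal/mol to 15.4 kcal/mol: by +0.3 kcal/mol. Over 221 steps of the class, computed alike, that change has a median of +0.3 kcal/mol; its middle eight tenths run from -0.1 kcal/mol to +0.6 kcal/mol: this step lies inside that span. A small median move, +0.3 kcal/mol: on a next step of this class computed alike allow for 0.4 kcal/mol around the barrier at M06-2X/def2-TZVP with the median added: so near the sum came to the barrier at ωB97M-V/def2-TZVP in eight of ten or more of these steps. On this step itself 15.1 kcal/mol with the median added gives 15.4 kcal/mol, 0.0 kcal/mol from the 15.4 kcal/mol at ωB97M-V/def2-TZVP: within that allowance.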